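`COC(=O)[C:1](C#N)=[N+:9]=[N-:6].C/[N:4]=[CH:7]/CC(F)F`

Which bonds have to be made, and which undone, among C1, N9, N6, N4 and C7 in `COC(=O)[C:1](C#N)=[N+:9]=[N-:6].C/[N:4]=[CH:7]/CC(F)F>>COC(=O)[C@:1]1(C#N)[N:9]=[N:6][N:4](C)[C@@H:7]1CC(F)F`?

The step drawn here, read from left to right, is a 1,3-dipolar cycloaddition of a diazo compound to an imine.

Which bonds are new on the product side? Two bonds form: C1-C7 and N6-N4. On the reactant side, C1 and C7 stand in different molecules, as do N6 and N4.

Which bonds give way? The drawing shows no link severed outright. C1-N9 drops to a single bond, and C7-N4 drops to a single bond.

What is the molecule that holds C1? It is a diazo compound. C1 carries a methyl ester group and a cyano group and is double-bonded to N9, which bears a formal plus charge. N9 is double-bonded to the end atom N6, which bears a formal minus charge.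

What is the molecule that holds C7? It is an imine, with its double bond between C7 and N4. N4 carries a methyl group. C7 carries one hydrogen and a methylene group, and that methylene bears a difluoromethyl group.

What does the product look like? It is a single molecule with a ring of five atoms, three nitrogens in a row and two carbons: the ring runs C1, N9, N6, N4, C7 and back to C1. The drawing shows no formal charges on it. C1 holds the ester group, the cyano group, N9 and C7. C7 holds its hydrogen, its side chain, N4 and C1. Both carbons are stereocentres, each with the configuration as drawn.

One set of geometries, optimised at B3LYP-D3(BJ)/def2-SVP, serves both levels; reaction energies are differences between the separate, relaxed molecules of the two sides; the comparison is of electronic energies in the gas phase.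

For this step the calculation gives a reaction energy of -16.1 kcal/mol at B3LYP-D3(BJ)/def2-SVP and of -7.4 kcal/mol at B3LYP-D3(BJ)/def2-TZVP; that is a shift of +8.7 kcal/mol.

For this class (68 counted steps), the median shift is +6.8 kcal/mol, with eight of ten between +5.6 kcal/mol and +8.4 kcal/mol; among those counted, this step lies over that span.

Given a further step of the class, add 6.8 kcal/mol to the value at B3LYP-D3(BJ)/def2-SVP, and the result estimates its reaction energy at B3LYP-D3(BJ)/def2-TZVP; the margin is 1.6 kcal/mol, that span's farthest reach from its median; that margin is on the change of level alone.

Worked on this step, -16.1 kcal/mol plus 6.8 kcal/mol makes -9.3 kcal/mol, against -7.4 kcal/mol at B3LYP-D3(BJ)/def2-TZVP, 1.9 kcal/mol away, outside the margin. For steps of this kind the more reliable ωB97M-V/def2-TZVP puts the reaction energy about 9 kcal/mol lower than B3LYP-D3(BJ)/def2-TZVP does, which would make it about -16 kcal/mol for this step.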